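I start with the reaction as drawn: `O=C1CC[N+:3](=[CH2:6])[N-:4]1.C/[CH:8]=[CH:7]\CC#N>>C[C@@H:8]1[CH2:6][N:3]2CCC(=O)[N:4]2[C@@H:7]1CC#N`. The left partner is a five-membered ring with a carbonyl group in it. N4 stands right beside the carbonyl carbon and carries the formal negative charge. N3 is bonded to N4 and carries the formal positive charge. Two methylene groups link N3 back to the carbonyl carbon. C6 is a methylene end, double-bonded to N3. On the right partner, C8 bears a methyl group. C7 bears a methylene group that carries the cyano group. Each alkene carbon has one hydrogen.

The step drawn here, read from left to right, is a 1,3-dipolar cycloaddition of an azomethine imine to an alkene.

I commit to the bonds now. Two bonds form: C6-C8 and N4-C7. C6-N3 drops to a single bond. C8-C7 drops to a single bond. The product has two five-membered rings that share the nitrogen-nitrogen bond. C7 and C8 are stereocentres in the product as drawn. The transition state I follow is the exo one. The path has a single stage.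

I carry three questions along this path: where the transition state lies, how high it stands, and how far the forming bonds have come. I fix my terms next. The level is B3LYP-D3(BJ)/def2-SVP in the gas phase, the energies are given in electronic energy and a barrier is counted from the complex of the two partners, unless something else is named. By bond order is meant the Wiberg bond order in the IAO basis, by charge the IAO charge.

I take the place on the path. Where does the transition state lie? The transition state is reached at 44% of the stretch of the path in which the bonds change. I turn to C6-C8 and N4-C7, and at 44% of the stretch of the path in which the bonds change, the electronic energy at B3LYP-D3(BJ)/def2-SVP in the gas phase is 11.9 kcal/mol above the complex of the two partners, with C6-C8 at 2.18 Å (bond order 0.39), N4-C7 at 2.26 Å (0.28).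

How high is that climb? The calculation gives a barrier of 11.9 kcal/mol above the complex of the two partners, in electronic energy at B3LYP-D3(BJ)/def2-SVP in the gas phase. Right beside it stands a barrier of 15.2 kcal/mol above the complex of the two partners, in electronic energy at ωB97M-V/def2-TZVP//B3LYP-D3(BJ)/def2-SVP in the gas phase.

How far have the forming bonds come at that point? At the transition state the two forming bonds stand, on average, at 34% of their change in bond order; under 40% counts as early and over 60% as late, so it is early; the per cent of the stretch measures something else, the place on the way.

I go on along the path and look again at C6-C8 and N4-C7, and at 77% of the stretch of the path in which the bonds change, the electronic energy at B3LYP-D3(BJ)/def2-SVP in the gas phase is 5.1 kcal/mol below the complex of the two partners, with C6-C8 at 1.69 Å (bond order 0.87), N4-C7 at 1.93 Å (0.67). The point at 77% of that stretch is not the path's end: its energy stands 28.4 kcal/mol above the minimum at the product end of the path. The step has a reaction energy that comes to -33.5 kcal/mol between the minima at the two ends of the path, in electronic energy at B3LYP-D3(BJ)/def2-SVP in the gas phase.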